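How high is the barrier of this step, when several different numbers all get called the barrier?

Let us look at the step as drawn: `C/[CH:8]=[CH:9]/[CH2:4][O:5][c:13]1[cH:7][cH:11][c:3](C(F)(F)C(F)(F)F)[cH:6][cH:1]1>>C[C@@H:8]([CH:9]=[CH2:4])[C@@H:7]1[C:13](=[O:5])[CH:1]=[CH:6][C:3](C(F)(F)C(F)(F)F)=[CH:11]1`. A methyl group sits on C8, which is doubly bonded to C9. C9 is joined to the methylene carbon C4, and C4 is tied through O5 to the ring carbon C13. C7 stands next to C13 in the six-membered ring and carries a hydrogen. The pentafluoroethyl group sits on C3, across the ring from C13. Reading across the arrow, O5-C4 breaks and C7-C8 forms. C13-O5 rises to a double bond, C4-C9 rises to a double bond, and C9-C8 drops to a single bond.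

As drawn, from left to right, this step is a Claisen-type [3,3]-sigmatropic rearrangement of an allyl vinyl or allyl aryl ether, sulfide or amine.

In the calculation the transition state is a chair, with C8, C9, C4, O5, C13 and C7 in its six-membered ring.

What might one expect from the structures alone? The forecaster reasoned that the pentafluoroethyl group should make C7 a slightly weaker nucleophile. The methyl group on C8 was thought to add a small cost at the new bond. The forecaster judged that both effects should raise the barrier only a little. The forecaster reasoned that giving up the aromatic ring should cost energy and that the new carbon-oxygen double bond should repay that cost. The forecaster concluded that the product should lie slightly below the reactant.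

Now to the energies, one kind at a time. Every number below belongs to the same saddle point. Unless something else is named, an energy here is an electronic energy at ωB97M-V/def2-TZVP on geometries from B3LYP-D3(BJ)/def2-SVP in the gas phase, and a barrier is counted from the reactant at its lowest located minimum. For the bare electronic count, the calculation finds a barrier in electronic energy above the reactant at its lowest located minimum at ωB97M-V/def2-TZVP//B3LYP-D3(BJ)/def2-SVP in the gas phase that comes to 40.1 kcal/mol. As to that climb, the blind forecast of 34.0 kcal/mol for the barrier in electronic energy above the reactant at its lowest located minimum at ωB97M-V/def2-TZVP//B3LYP-D3(BJ)/def2-SVP in the gas phase was 6.1 kcal/mol too low.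

Zero-point energy enters next, and the count becomes a barrier in electronic energy with zero-point energy above the reactant at its lowest located minimum at ωB97M-V/def2-TZVP//B3LYP-D3(BJ)/def2-SVP in the gas phase that comes to 38.5 kcal/mol. Enthalpy comes with a barrier in enthalpy above the reactant at its lowest located minimum at ωB97M-V/def2-TZVP//B3LYP-D3(BJ)/def2-SVP in the gas phase that comes to 38.2 kcal/mol. Free energy then gives a barrier in free energy (harmonic, 1 atm) above the reactant at its lowest located minimum at ωB97M-V/def2-TZVP//B3LYP-D3(BJ)/def2-SVP in the gas phase that comes to 39.8 kcal/mol. The treatment of the low modes after Grimme yields a barrier in free energy (low modes after Grimme, 1 atm) above the reactant at its lowest located minimum at ωB97M-V/def2-TZVP//B3LYP-D3(BJ)/def2-SVP in the gas phase that comes to 39.3 kcal/mol.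

For dissolved species, the standard state of a free energy is the reference concentration, the molar one, at which every species is counted. Changing to that reference gives a barrier in free energy (harmonic, 1 M) above the reactant at its lowest located minimum at ωB97M-V/def2-TZVP//B3LYP-D3(BJ)/def2-SVP in the gas phase that comes to 39.8 kcal/mol. With the low modes treated after Grimme as well, the calculation has a barrier in free energy (low modes after Grimme, 1 M) above the reactant at its lowest located minimum at ωB97M-V/def2-TZVP//B3LYP-D3(BJ)/def2-SVP in the gas phase that comes to 39.3 kcal/mol.

Next, from where do we count? The minimum at the reactant end of the path is a starting point of its own, and from there the calculation has a barrier in electronic energy above the minimum at the reactant end of the path at ωB97M-V/def2-TZVP//B3LYP-D3(BJ)/def2-SVP in the gas phase that comes to 39.8 kcal/mol.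

Now to where the step leads. The path ends with a reaction energy of 14.7 kcal/mol in electronic energy between the minima at the two ends of the path at ωB97M-V/def2-TZVP//B3LYP-D3(BJ)/def2-SVP in the gas phase. The geometry level shows a reaction energy of 16.8 kcal/mol in electronic energy between the minima at the two ends of the path at B3LYP-D3(BJ)/def2-SVP in the gas phase. The calculation finds a reaction energy of 12.8 kcal/mol in electronic energy between the separate, relaxed molecules of the two sides at ωB97M-V/def2-TZVP//B3LYP-D3(BJ)/def2-SVP in the gas phase. The blind forecast of -4.0 kcal/mol for the reaction energy in electronic energy between the separate, relaxed molecules of the two sides at ωB97M-V/def2-TZVP//B3LYP-D3(BJ)/def2-SVP in the gas phase was 16.8 kcal/mol too low.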